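In `CNC(=O)[C@H:9]([CH:6]=[CH2:2])[O:5][C:4](OC)=[CH2:3]>>CNC(=O)/[CH:9]=[CH:6]/[CH2:2][CH2:3][C:4](OC)=[O:5]` the bond to be made is C3-C2 and the bond to be broken is O5-C9.

The step drawn here, read from left to right, is a Claisen-type [3,3]-sigmatropic rearrangement of an allyl vinyl or allyl aryl ether, sulfide or amine.

What does the reactant hold at these atoms? It is an open chain. C9 is a stereocentre with four different substituents: a hydrogen, the methylamide carbonyl group, O5, and the vinyl group made up of C6 and C2. O5 links C9 to C4. C4 carries a methoxy group and stands in a double bond to C3. C3 and C2 are both terminal methylene carbons, and each bears two hydrogens.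

Which atoms take part? Six of them, in the sequence C3, C4, O5, C9, C6, C2. The two ends of this sequence are the atoms that become bonded, and the bond that breaks lies at its middle.

What becomes of the remaining bonds in the sequence? Four of them change their order. C4-O5 rises to a double bond, and C3-C4 drops to a single bond. C9-C6 rises to a double bond, and C6-C2 drops to a single bond. The methylamide and methoxy groups stay on their carbons.

What shape do the reacting atoms take at the saddle point? In the calculation they form a ring of six atoms, a boat.

What is new in the product? C4 now belongs to a methyl ester. Two methylene carbons, C3 and C2, link it to an alkene drawn trans, and the C9 end of that alkene bears the methylamide carbonyl group and one hydrogen. The molecule has no stereocentre.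

The geometries come from B3LYP-D3(BJ)/def2-SVP; the barriers, electronic energies in the gas phase, count from the reactant at its lowest located minimum. From M06-2X/def2-TZVP to ωB97M-V/def2-TZVP this step's barrier goes from 28.3 kcal/mol to 26.9 kcal/mol: by -1.4 kcal/mol. Its class, 2,091 steps computed alike, has a median of -1.1 kcal/mol for that change, with eight of ten from -1.6 kcal/mol to -0.2 kcal/mol: this step lies inside that span. The barrier at M06-2X/def2-TZVP with the class's median added came within 0.9 kcal/mol of the barrier at ωB97M-V/def2-TZVP in eight of ten or more of these steps: allow for as much on a next step of the class. This step's own sum, 27.2 kcal/mol, misses its barrier at ωB97M-V/def2-TZVP by 0.3 kcal/mol: within the allowance.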